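Let's start with what the two paths share: a four-membered ring, drawn here with its reacting atoms labelled, `N#C[C@H:7]1[C:6](=O)[CH:5]=[C:8]1c1ccccc1F`. Walk round it with me. C6 is the carbonyl carbon, bonded to C5 and C7. C5 carries a hydrogen and is joined by a double bond to C8. C8 bears the ortho-fluorophenyl group and is bonded to C7, which brings you back round the ring. C7 bears a hydrogen and the cyano group, and it is the one stereocentre in the molecule. The drawing for the second path, `N#C[C@@H:7]1[C:6](=O)[CH:5]=[C:8]1c1ccccc1F`, has the opposite configuration at C7 and is the same in every other respect. The two drawings are mirror images, and either enantiomer can take either path.

What happens to this ring? Here is the reaction as drawn for the first path: `N#C[C@H:7]1[C:6](=O)[CH:5]=[C:8]1c1ccccc1F>>N#C/[CH:7]=[C:8](\c1ccccc1F)[CH:5]=[C:6]=O`. One bond breaks, and that is C6-C7. The ring opens. Now look at what else the drawing demands. C5-C8 drops to a single bond. C8-C7 rises to a double bond. C6-C5 rises to a double bond as well. C6 now has a double bond to C5 and a double bond to oxygen, and that unit is a ketene. Notice what stays put: the cyano group, the aryl ring and the oxygen all keep their atoms.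

Where, then, is the fork? The same bonds change on both paths, and what tells the paths apart is the new double bond between C7 and C8. It can come out in two forms, and each path goes by the name of its product. The Z-alkene path leads to `N#C/C=C(/C=C=O)c1ccccc1F`. The E-alkene path leads to `N#C/C=C(\C=C=O)c1ccccc1F`.

That leaves you with open questions. How long is the breaking bond at each transition state? How high is each barrier, and which of the two is the smaller?

Begin with the geometry. The calculation finds a C6-C7 distance of 2.15 Å at the Z-alkene transition state, and beside it a C6-C7 distance of 2.18 Å at the E-alkene transition state.

Now you need the heights of these two saddle points. The level is ωB97M-V/def2-TZVP//B3LYP-D3(BJ)/def2-SVP in the gas phase, the energies are given in electronic energy and a barrier is counted from the minimum at the reactant end of the path, unless something else is named. For this pair of ring openings, from the Z-alkene path to the E-alkene path the barrier in electronic energy above the minimum at the reactant end of the path at ωB97M-V/def2-TZVP//B3LYP-D3(BJ)/def2-SVP in the gas phase goes up by 2.3 kcal/mol, from 22.7 kcal/mol to 25.0 kcal/mol. And the verdict? The Z-alkene path is favoured over the E-alkene path, of the paths computed.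

What sets the two transition states apart? Start with the breaking bond, and ask how far its bonding has changed. The bond orders are of Wiberg's kind, in the IAO basis, at B3LYP-D3(BJ)/def2-SVP. On that scale, the share of its change in bond order that C6-C7 has made at the Z-alkene transition state, 61%, and that at the E-alkene transition state, 63%, are about the same. Where do the saddle points stand along their paths? The transition state is late in both paths. And what about the two ends of each path, the closed ring and the open chain? The reaction energy in electronic energy between the minima at the two ends of the path at ωB97M-V/def2-TZVP//B3LYP-D3(BJ)/def2-SVP in the gas phase on the Z-alkene path, -0.3 kcal/mol, and that on the E-alkene path, -1.3 kcal/mol, are about the same.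

Last, take a second look at the heights. The Z-alkene path has a barrier on the Z-alkene path of 18.7 kcal/mol in electronic energy above the minimum at the reactant end of the path at B3LYP-D3(BJ)/def2-SVP in the gas phase. The E-alkene path has a barrier on the E-alkene path of 22.0 kcal/mol in electronic energy above the minimum at the reactant end of the path at B3LYP-D3(BJ)/def2-SVP in the gas phase.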